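Reading `CC/[CH:4]=[CH:8]/[CH+][C:6](C(C)(C)C)=[CH2:1]>>CC[C@@H:4]1[CH2:1][C+:6](C(C)(C)C)C=[CH:8]1`, one bond has to be made, C1-C4, and none has to be broken, while C1-C6 and C8-C4 are the two double bonds that have to give up that order. As drawn, from left to right, this step is a 4 pi electrocyclic ring closure of a pentadienyl cation. The reactant, `[CH2:1]=[C:6]([CH+]/[CH:8]=[CH:4]/CC)C(C)(C)C`, is an open chain of five carbons: C1, C6, a carbon that carries no label, C8 and C4, in that sequence. C1 is a methylene end, doubly bonded to C6. C6 bears a tert-butyl group and no hydrogen. The unlabelled carbon bears one hydrogen and, as drawn, the formal positive charge, and it links C6 to C8. C8 bears one hydrogen and is doubly bonded to C4. C4, the other end of the chain, bears one hydrogen and an ethyl group, and the double bond between C8 and C4 is drawn trans. The new bond C1-C4 forms between the two ends of the chain, the methylene carbon C1 and the ethyl-bearing carbon C4. C1-C6 drops to a single bond, and C8-C4 drops to a single bond. The tert-butyl group and the ethyl group each stay on their carbons. The product, `CC[C@H:4]1[CH:8]=C[C+:6](C(C)(C)C)[CH2:1]1`, is a five-membered carbocycle. New in it are the ring closure between the former chain ends, a double bond between C8 and the unlabelled carbon, and the formal positive charge on C6. C1 is now a ring methylene, and C4 is a ring carbon bearing hydrogen and ethyl, a stereocentre drawn with one configuration. The geometries come from B3LYP-D3(BJ)/def2-SVP; the barriers, electronic energies in the gas phase, count from the reactant at its lowest located minimum. 7.9 kcal/mol at B3LYP-D3(BJ)/def2-SVP, 8.0 kcal/mol at B3LYP-D3(BJ)/def2-TZVP: this step's barrier moves by +0.1 kcal/mol between the two. Of its class 188 steps are computed alike: for them that move has a median of 0.0 kcal/mol, and eight of ten lie between -0.8 kcal/mol and +0.4 kcal/mol: this step lies inside that span. A small median move, 0.0 kcal/mol: what counts on a next step of this class computed alike is the allowance, 0.8 kcal/mol around the barrier at B3LYP-D3(BJ)/def2-SVP with the median added: it held in eight of ten or more of these steps. For this step the sum is 7.9 kcal/mol and the barrier at B3LYP-D3(BJ)/def2-TZVP 8.0 kcal/mol: 0.1 kcal/mol apart, within the allowance; without the median added the miss is 0.1 kcal/mol; this step is itself among the 188 steps counted.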